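On seeing `CO[C@](C(n1cc(-c2nc(c(-c3ccncc3)n2C)-c2ccc(cc2)F)nn1)(C)C)([O-:4])[NH+:1]1CCCC1.c1c[nH:9][c:7](=[O:2])cc1>>c1c(ccnc1)-c1c(nc(n1C)-c1nnn(C(C)(C)[C@@]([OH:4])([N:1]2CCCC2)OC)c1)-c1ccc(F)cc1.c1ccc[c:7]([OH:2])[n:9]1`, the forecaster thought that in the gas phase nothing would stabilise the separated charges of the substrate. It reasoned that the alkoxide at O4 should be a very strong base. The forecaster judged the ammonium at N1 to be unusually acidic because its carbon carried two oxygens. The forecaster concluded that the step should be strongly downhill and that the barrier should be very small. It expected zero-point and thermal effects to erode that barrier further.

The lengths around H1 were argued from the same picture. The forecaster pictured H9 moving first to the hard alkoxide at O4. That shift should make O2 increasingly anionic and should pull H1 off N1. It reasoned that a strongly downhill step should place the saddle point early for H1. The N1-H1 bond should therefore be only moderately lengthened. The forming H1-O2 bond was expected to remain long.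

The step is a proton relay through 2-pyridone which converts a zwitterionic tetrahedral adduct into the neutral one. In the substrate, N1 bears H1 and a formal positive charge, and O4 bears a formal negative charge. Both sit on the carbon that also holds the methoxy group. In the pyridone, N9 carries H9, and C7 carries O2 as a carbonyl oxygen. In the products, O4 carries the former H9 and N1 is a neutral ring nitrogen. O2 carries the former H1 as a hydroxyl group on C7, and N9 is a bare ring nitrogen. Two bonds form, O4-H9 and H1-O2. Two bonds break, N1-H1 and N9-H9.

Behind energies and structures stands OrbMol v2 (a neural network potential). Barriers start from the reactant-side minimum, as gas-phase free energy (Grimme's treatment of low modes, 1 atm and 298 K); in that minimum the molecules lie together as one complex. The calculation places the step at a 1.5 kcal/mol barrier; the blind forecast of 3.0 kcal/mol for the barrier turned out 1.5 kcal/mol too high. The overall balance of the step is a reaction energy of -1.3 kcal/mol, from start to end of the path, where the products remain together as one complex. At this level, and measured from complex to complex, the step is less downhill than the forecaster expected. A single conformer and arrangement of the partners was followed, and a lower one may exist.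

Geometry comes next. The two bonds that break appear as N1-H1 at 1.04 Å in the path's first minimum and N9-H9 at 1.05 Å in the path's first minimum. The two bonds that form appear as O4-H9 at 0.99 Å at the end of the path and H1-O2 at 1.00 Å at the path's product end. Between its two heavy atoms, H9 shows N9-H9 of length 1.37 Å at the transition state and O4-H9 at 1.14 Å in the transition structure. The Wiberg bond orders are those of GFN2-xTB. The same two contacts of H9 carry an N9-H9 bond order of 0.34 in the transition state and an O4-H9 bond order of 0.52. The two contacts of H1 carry an N1-H1 bond order of 0.69 and an H1-O2 bond order of 0.19. The pyridone's carbon-oxygen link appears with an O2-C7 bond order of 1.39. The bond that N1 gives up shows N1-H1 at 1.10 Å in the transition state; the guess of 1.15 Å for N1-H1 ended up 0.05 Å too long. On the oxygen side of H1, the geometry holds H1-O2 at 1.49 Å in the transition structure; the guess of 1.45 Å for H1-O2 turned out 0.04 Å too short. The potential was trained to match ωB97M-V in def2-TZVPD. The energy of the saddle point was lowered by three tenths of a kcal/mol, a shift fitted to DFT on related steps.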